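`O=[C:8](O/[CH:3]=[CH:1]/O)[NH2:9]`

A carbamate oxygen sits on C3 and a hydroxyl group on C1, the two ends of a carbon-carbon double bond, in the reactant of `O=[C:8](O/[CH:3]=[CH:1]/O)[NH2:9]>>O=[C:8]1O[C@H:3]1[C@H:1](O)[NH2:9]`. A class here gathers steps in which the same bonds change; in this step a carbon-carbon bond forms, a carbon-nitrogen bond forms, a carbon-nitrogen bond breaks and a carbon-carbon double bond becomes a single bond; its fellow members are steps that start from one molecule, from two public data sets, recomputed here. In the steps of one class the same bonds change and the same ones share an atom; the members have at most 10 non-hydrogen atoms. In the reactant C3 and C1 each carry one hydrogen, and the double bond is drawn with its two oxygen substituents trans. C8 is the carbonyl carbon of the carbamate group: it holds the carbonyl oxygen, the ester oxygen that links it to C3, and the amino nitrogen N9, which carries two hydrogens. The C8-N9 bond breaks and a new N9-C1 bond forms, carrying the amino group from the carbonyl carbon to the hydroxyl-bearing carbon. In the same step a new C8-C3 bond forms, and C3-C1 drops to a single bond. At the saddle point C8, N9, C1 and C3 make up a ring of four atoms. The product is a lactone with a ring of three atoms: C8, the ester oxygen and C3. C3 bears one hydrogen and C1, and C1 now bears the amino group, the hydroxyl group and one hydrogen; both carbons are stereocentres as drawn. Both barriers are electronic energies in the gas phase, counted from the minimum at the reactant end of the path, on geometries from B3LYP-D3(BJ)/def2-SVP. From M06-2X/def2-TZVP to ωB97M-V/def2-TZVP this step's barrier goes from 76.8 kcal/mol to 75.4 kcal/mol: by -1.4 kcal/mol. Eight of ten of the 182 steps of its class computed alike show a move between -2.2 kcal/mol and -0.2 kcal/mol, with a median of -1.1 kcal/mol: this step lies inside that span. For a next step of this class computed alike, add the class's median to its barrier at M06-2X/def2-TZVP and allow 1.1 kcal/mol either way for the barrier at ωB97M-V/def2-TZVP: it held in eight of ten or more of these steps. With nothing added this step's barrier at M06-2X/def2-TZVP lies 1.4 kcal/mol from the one at ωB97M-V/def2-TZVP; the class's median brings it to 75.7 kcal/mol, which is 0.3 kcal/mol off: within the allowance. This step is one of the 182 steps counted.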